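Two structures open the problem: `CC(C)(C)C[S:6][O:1][CH2:7][C:8]#[C:4]C>>CC(C)(C)C[S@@:6]([C:4](C)=[C:8]=[CH2:7])=[O:1]`. The forecaster thought first of a sulfur atom that would reach across the chain to the far alkyne carbon. As drawn, from left to right, this step is a [2,3]-sigmatropic rearrangement of a propargylic sulfenate to an allenyl sulfoxide. In the reactant the chain runs from a neopentyl group through S6 and O1 to the methylene carbon C7, then on to the alkyne carbons C8 and C4, and C4 carries a methyl group. In the product S6 is bonded to the neopentyl group, to O1 and to C4, and the carbons C4, C8 and C7 make up an allene with a methylene end at C7. Counted along the chain, S6, O1, C7, C8 and C4 are five atoms in a row, and the new bond joins the two ends of that row. As drawn, C4-S6 forms and C7-O1 breaks. The sulfur-oxygen link is drawn single on the left and double on the right. C8 and C4 are joined by a triple bond on the left and a double bond on the right, and C7 and C8 by a single bond on the left and a double bond on the right. The methyl group and the neopentyl group stay on the atoms that carry them.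

The forecaster pictured C4 and S6 closing a bond as C7-O1 let go. It pictured a cyclic transition state made of the five atoms of that row. The forecaster judged the driving force to be large. It reasoned that a weak sulfur-oxygen single bond and a weak carbon-oxygen bond would be traded for a short sulfoxide linkage and a new carbon-sulfur bond. The forecaster assumed that the neopentyl group would stand outside the cyclic array. It thought that the two effects of the methyl group on C4 would nearly cancel. The forecaster inferred its figure for the free-energy barrier from these points. The forecaster reasoned that so strong a driving force should place the transition state early. It expected the carbon-oxygen bond to be only moderately stretched at that point. It expected the carbon-sulfur distance to stay well above that of a formed bond. It pictured electron density moving mainly through the pi system.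

Energies are given in free energy (low modes after Grimme, 1 M) at ωB97M-V/def2-TZVP//B3LYP-D3(BJ)/def2-SVP in the gas phase, unless something else is named, and a barrier is counted from the reactant at its lowest located minimum. The path runs in one stage. Its saddle point has a single imaginary frequency of 290i cm-1. The climb to that saddle point comes out as a barrier of 23.2 kcal/mol in free energy (low modes after Grimme, 1 M) above the reactant at its lowest located minimum at ωB97M-V/def2-TZVP//B3LYP-D3(BJ)/def2-SVP in the gas phase. The blind forecast of 16.0 kcal/mol for the barrier in free energy (low modes after Grimme, 1 M) above the reactant at its lowest located minimum at ωB97M-V/def2-TZVP//B3LYP-D3(BJ)/def2-SVP in the gas phase came out 7.2 kcal/mol too low. For the step as drawn, the calculation gives a reaction energy of -1.7 kcal/mol in free energy (low modes after Grimme, 1 M) between the separate, relaxed molecules of the two sides at ωB97M-V/def2-TZVP//B3LYP-D3(BJ)/def2-SVP in the gas phase. At this level the driving force is smaller than the forecaster judged it to be.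

The next question is the geometry of the two bonds that change. The breaking bond begins with C7-O1 at 1.43 Å at the reactant end of the path, and the optimised saddle point has C7-O1 at 1.96 Å at the transition state. The forecast of 1.90 Å for C7-O1 came out 0.06 Å too short, which counts as a hit. On the side of the new bond, the sulfoxide has C4-S6 at 1.85 Å at the product end of the path, and the saddle point carries C4-S6 at 2.31 Å at the transition state. The forecast of 2.45 Å for C4-S6 came out 0.14 Å too long, which counts as a hit. The motion across the saddle point involves both bonds: C4-S6 makes up 35% of the stretching of the two forming and breaking bonds in the imaginary mode, and C7-O1 makes up 65% of the stretching of the two forming and breaking bonds in the imaginary mode.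

How is the electron count shared out at this point? By bond order is meant the Wiberg bond order in the IAO basis, by charge the IAO charge, at B3LYP-D3(BJ)/def2-SVP. The sulfur atom carries 0.31 e on S6 at the reactant end of the path, and then 0.67 e on S6 at the transition state. The oxygen atom carries -0.50 e on O1 at the reactant end of the path, and then -0.68 e on O1 at the transition state. The methylene carbon carries -0.05 e on C7 at the reactant end of the path, and then -0.16 e on C7 at the transition state. Among the links of the five-atom ring, the saddle point has a C8-C7 bond order of 1.46, an O1-S6 bond order of 1.14 and a C4-C8 bond order of 2.29. The two bonds named in the drawing have a C4-S6 bond order of 0.39 and a C7-O1 bond order of 0.42.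

How far have these two bonds come? C4-S6 has covered 49% of the way to its product bond order, and C7-O1 has covered 56% of the way to its product bond order. The two forming and breaking bonds have made 53% of their change in bond order on average. The blind forecast that the transition state would be early does not hold: the saddle point is central.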